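`C[N-:1][N+:5]#[C:3]C(F)(F)F.CC(=O)[C:2](C)=[CH2:6]`

Note for later: the ring of atoms in which the bonds change has five members at the saddle point, N1, N5, C3, C6 and C2, and every bond change in this step lies on that ring. The reaction as drawn, with labels: `C[N-:1][N+:5]#[C:3]C(F)(F)F.CC(=O)[C:2](C)=[CH2:6]>>CC(=O)[C@:2]1(C)[N:1](C)[N:5]=[C:3](C(F)(F)F)[CH2:6]1`.

Take the partners one at a time. The first molecule is `C[N-][N+]#CC(F)(F)F`, labelled `C[N-:1][N+:5]#[C:3]C(F)(F)F`. Its reacting chain runs N1, N5, C3. N1 carries a methyl group and the formal negative charge. N5 carries the formal positive charge and has no group of its own. C3 carries a trifluoromethyl group and is joined to N5 by a triple bond as drawn. The second molecule is `C=C(C)C(C)=O`, labelled `CC(=O)[C:2](C)=[CH2:6]`. Its double bond is C6-C2. C6 is a methylene end with two hydrogens. C2 bears a methyl group and an acetyl group, which puts the ketone carbonyl directly next to a reacting atom. The product is `CC(=O)[C@@]1(C)CC(C(F)(F)F)=NN1C`, labelled `CC(=O)[C@:2]1(C)[N:1](C)[N:5]=[C:3](C(F)(F)F)[CH2:6]1`.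

As drawn, from left to right, this step is a 1,3-dipolar cycloaddition of a nitrile imine to an alkene.

Now the bookkeeping, straight from the drawings. Two bonds form: C3-C6 and N1-C2. The carbon with the trifluoromethyl group ends up bonded to the methylene end, and the nitrogen with the methyl group ends up bonded to the carbon with the methyl and acetyl groups. C3-N5 drops to a double bond. C6-C2 drops to a single bond. N1-N5 is drawn as a single bond on both sides of the arrow. Nothing breaks as drawn, and both formal charges are gone in the drawn product. That product holds a five-membered ring of two nitrogens and three carbons. Going round it: N1 keeps its methyl group, N5 is double-bonded to C3, C3 keeps its trifluoromethyl group, C6 is now a ring methylene, and C2 closes the ring back to N1. C2 now has four different groups on it, namely N1, C6, the methyl group and the acetyl group, and the product is drawn with one configuration at that centre.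

How far a bond has come means the share that it has made of its change in Wiberg bond order between the path's two ends; energies are electronic, at B3LYP-D3(BJ)/def2-SVP, in the gas phase, counted from the complex of the two partners. 4.9 kcal/mol up to the saddle point, -58.7 kcal/mol from end to end of the path. The saddle point in numbers: C3-C6 2.32 Å (bond order 0.24) and N1-C2 2.58 Å (bond order 0.12). On the mean the two forming bonds have come 18% of their way at the saddle point; the 273 steps of its class computed alike show a median of 23%, eight of ten between 19% and 26%: this step lies at the lower edge of that span, within a point of its end. Cut in two at their median reaction energy, -56.0 kcal/mol, these steps part so: the more downhill half has its saddle points at a median of 22%, the other half at 25%: in this class the bonds have come less far at the saddle points of the more downhill steps; this step is of the more downhill half. The 87 classes computed alike, cut in three by their median reaction energies: in the most downhill third (-107.9 kcal/mol to -31.5 kcal/mol) the classes' saddle points lie at a median of 27%, in the middle third at 39%, in the third at the uphill end (-9.5 kcal/mol to +39.7 kcal/mol) at 51%; this step's class, at -56.0 kcal/mol, is of the first third; for related steps textbooks know this direction, the more downhill the earlier the saddle point, as the Hammond postulate. Eight of ten or more of the steps of this step's class keep within 4 points of its median; allow for as much on a next step of the class; less far the more downhill that next step is.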